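Take the reaction as drawn and look at the groups on the reacting atoms: `CC(=O)OC[C:6](=[O:3])[CH:2]=[C:5]=[O:4].CO[C:8]#[CH:9]>>CO[c:8]1[o:3][c:6](COC(C)=O)[cH:2][c:5](=[O:4])[cH:9]1`. In the ketene partner, C6 carries the carbonyl oxygen O3 and an acetoxymethyl group, C2 bears one hydrogen, and C5 is the ketene carbon, double-bonded to C2 and to O4. In the alkyne, C8 carries a methoxy group and C9 a hydrogen. Which bonds have to form? O3-C8 and C5-C9 are the two new bonds. The product has a six-membered ring.

As drawn, from left to right, this step is a [4+2] cycloaddition of an alpha-oxoketene with an alkyne to a 4H-pyran-4-one.

What would you predict from the structures alone? The forecaster reasoned that C5 should be strongly electrophilic and that C9 should be the nucleophilic end of the alkyne. It thought the methoxy group on C8 would push electron density toward C9. The forecaster argued that this ketene should react readily with such a partner. It concluded that the climb should be an easy one. The forecaster reasoned that two pi bonds should give way to two sigma bonds. It expected the conjugated ring of the product to push the reaction energy further down.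

Now you need a convention for the energies. The level is ωB97M-V/def2-TZVP//B3LYP-D3(BJ)/def2-SVP in the gas phase and the energies are given in electronic energy, unless something else is named; a barrier is counted from the separated molecules.

So how high is the saddle point? The calculation gives a barrier in electronic energy above the separated molecules at ωB97M-V/def2-TZVP//B3LYP-D3(BJ)/def2-SVP in the gas phase that comes to 7.8 kcal/mol. The blind forecast of 12.0 kcal/mol for the barrier in electronic energy above the separated molecules at ωB97M-V/def2-TZVP//B3LYP-D3(BJ)/def2-SVP in the gas phase was 4.2 kcal/mol too high.

Is that the only number you could quote? Step through the kinds of energy, and you meet a barrier in electronic energy with zero-point energy above the separated molecules at ωB97M-V/def2-TZVP//B3LYP-D3(BJ)/def2-SVP in the gas phase that comes to 8.7 kcal/mol, then a barrier in enthalpy above the separated molecules at ωB97M-V/def2-TZVP//B3LYP-D3(BJ)/def2-SVP in the gas phase that comes to 8.5 kcal/mol. Next you arrive at a barrier in free energy (harmonic, 1 atm) above the separated molecules at ωB97M-V/def2-TZVP//B3LYP-D3(BJ)/def2-SVP in the gas phase that comes to 21.0 kcal/mol. With the low modes treated after Grimme, you find a barrier in free energy (low modes after Grimme, 1 atm) above the separated molecules at ωB97M-V/def2-TZVP//B3LYP-D3(BJ)/def2-SVP in the gas phase that comes to 21.6 kcal/mol.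

The standard state is the fixed reference concentration at which a free energy is quoted, for dissolved molecules normally the molar one. Moved to that reference, the harmonic treatment brings a barrier in free energy (harmonic, 1 M) above the separated molecules at ωB97M-V/def2-TZVP//B3LYP-D3(BJ)/def2-SVP in the gas phase that comes to 19.1 kcal/mol, and the Grimme treatment brings a barrier in free energy (low modes after Grimme, 1 M) above the separated molecules at ωB97M-V/def2-TZVP//B3LYP-D3(BJ)/def2-SVP in the gas phase that comes to 19.7 kcal/mol.

What happens if you keep the geometries and change the method? In that comparison, the barrier in electronic energy above the separated molecules in the gas phase, always with the saddle point and the minima on both sides as optimised at B3LYP-D3(BJ)/def2-SVP, comes to 2.4 kcal/mol at B3LYP-D3(BJ)/def2-SVP, 7.5 kcal/mol at B3LYP/6-31G(d), 7.3 kcal/mol at M06-2X/6-311+G(d,p), 8.0 kcal/mol at M06-2X/def2-TZVP and 7.8 kcal/mol at ωB97M-V/def2-TZVP. Set against B3LYP-D3(BJ)/def2-SVP, B3LYP/6-31G(d)//B3LYP-D3(BJ)/def2-SVP raises the barrier, counted from the separated molecules, by 5.1 kcal/mol, both in electronic energy in the gas phase. Next, set against B3LYP-D3(BJ)/def2-SVP, M06-2X/6-311+G(d,p)//B3LYP-D3(BJ)/def2-SVP raises the barrier, counted from the separated molecules, by 4.9 kcal/mol, both in electronic energy in the gas phase. Then, set against B3LYP-D3(BJ)/def2-SVP, M06-2X/def2-TZVP//B3LYP-D3(BJ)/def2-SVP raises the barrier, counted from the separated molecules, by 5.6 kcal/mol, both in electronic energy in the gas phase.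

And the continuum models? Going from the gas phase to a conductor-like polarizable continuum model of toluene at B3LYP-D3(BJ)/def2-SVP, in electronic energy, raises the barrier, counted from the separated molecules, by 1.6 kcal/mol, and going from the gas phase to the SMD (solvation model based on density) continuum model of toluene at B3LYP-D3(BJ)/def2-SVP, in electronic energy, raises the barrier, counted from the separated molecules, by 1.4 kcal/mol. Going from the gas phase to a conductor-like polarizable continuum model of acetonitrile at B3LYP-D3(BJ)/def2-SVP, in electronic energy, raises the barrier, counted from the separated molecules, by 2.9 kcal/mol, and going from the gas phase to the SMD (solvation model based on density) continuum model of acetonitrile at B3LYP-D3(BJ)/def2-SVP, in electronic energy, raises the barrier, counted from the separated molecules, by 2.6 kcal/mol.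

Where does the step lead? The computed path ends on a reaction energy in electronic energy between the minima at the two ends of the path at ωB97M-V/def2-TZVP//B3LYP-D3(BJ)/def2-SVP in the gas phase that comes to -62.1 kcal/mol. The geometry's own method gives a reaction energy in electronic energy between the minima at the two ends of the path at B3LYP-D3(BJ)/def2-SVP in the gas phase that comes to -64.4 kcal/mol. The two sides show a reaction energy in electronic energy between the separate, relaxed molecules of the two sides at ωB97M-V/def2-TZVP//B3LYP-D3(BJ)/def2-SVP in the gas phase that comes to -68.7 kcal/mol. The blind forecast of -62.0 kcal/mol for the reaction energy in electronic energy between the separate, relaxed molecules of the two sides at ωB97M-V/def2-TZVP//B3LYP-D3(BJ)/def2-SVP in the gas phase was 6.7 kcal/mol too high.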